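In `CC[C@H:3](C[CH:1]=[O:6])[OH:7]>>CC[C:3](C[CH2:1][OH:6])=[O:7]` the bonds to make are C1-H3 and O6-H7, and the bonds to break are C3-H3 and O7-H7. The class of this step gathers steps that start from one molecule, drawn from two public data sets and recomputed at one level, in each of which, as here, a carbon-hydrogen bond forms, a hydrogen-oxygen bond forms, a carbon-hydrogen bond breaks, a hydrogen-oxygen bond breaks, a carbon-oxygen single bond becomes a double bond and a carbon-oxygen double bond becomes a single bond. For the class it counts which bonds change and which of them share an atom, nothing else in the molecule; no member has more than 10 non-hydrogen atoms.

The reactant is a hydroxy aldehyde on a chain of five carbons. C3 is a drawn stereocentre and holds four different things: an ethyl group, H3, the hydroxyl oxygen O7 with H7 on it, and a methylene carbon. That methylene carbon is the one atom between C3 and C1. C1 is the aldehyde carbon, with its own hydrogen and a double bond to O6. Note the two hydrogens that change partners: H3 is on carbon at both ends of the step, H7 on oxygen at both ends. C3-O7 rises to a double bond, and C1-O6 drops to a single bond. The product is a hydroxy ketone: C3 is the ketone carbon, double-bonded to O7 and bearing no hydrogen, with its stereocentre gone, and C1 is a primary alcohol carbon, with the former H3 as its new second hydrogen and O6 carrying the former H7. At the saddle point the reacting atoms form a ring of six atoms, in the order C3, H3, C1, O6, H7, O7.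

Measured from the minimum at the reactant end of the path, the two barriers share one level, B3LYP-D3(BJ)/def2-SVP, which also gave geometries and harmonic frequencies; the gas counts as ideal, 1 atm, 298.15 K; in this class one molecule passes through the saddle point. To the electronic barrier are added the changes in zero-point energy and thermal enthalpy and the entropy term, which is minus the temperature times the change in entropy. For this step the calculation gives 52.6 kcal/mol in electronic energy and 48.9 kcal/mol in free energy: its correction is -3.7 kcal/mol. 76 of this class's steps give a median correction of -3.2 kcal/mol; their middle four fifths span -4.3 kcal/mol to -2.5 kcal/mol; the step told here lies inside that range. An estimate for a further step of the class: its electronic barrier with 3.2 kcal/mol taken off, give or take 1.1 kcal/mol; at least four counted steps in five bear that out. Here: 49.4 kcal/mol with the median correction, 48.9 kcal/mol by the calculation: 0.5 kcal/mol apart, inside the margin.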